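Two bonds have to be made in `C[N:7]=[N+:5]=[N-:2].COC(=O)C[C:9]#[C:1]C>>COC(=O)C[c:9]1[n:2][n:5][n:7](C)[c:1]1C`: N7-C1 and N2-C9. The nitrogen N7 carries a methyl group, and so does the carbon C1. The terminal nitrogen N2 bonds to C9, the alkyne carbon that carries the methylene group next to the ester group. Nothing has to break outright: N7-N5, N5-N2 and C1-C9 all stay in place as bonds of the product. Reading around the new ring gives C1, C9, N2, N5 and N7, a ring of five atoms with N5 as the central nitrogen of the former chain. As drawn, from left to right, this step is a 1,3-dipolar cycloaddition of an azide to an alkyne.

One saddle point lies behind every number that describes the height of this step. How high is it, and how far does the figure move with the kind of energy and with the level of theory? Unless the sentence names something else, read every energy as electronic energy at ωB97M-V/def2-TZVP on geometries from B3LYP-D3(BJ)/def2-SVP in the gas phase and every barrier as measured from the separated molecules.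

The bare electronic energy comes first, and the calculation places the saddle point at a barrier of 19.4 kcal/mol at ωB97M-V/def2-TZVP//B3LYP-D3(BJ)/def2-SVP in the gas phase, in electronic energy, above the separated molecules. Zero-point energy is the next term, and with it the step shows a barrier of 20.2 kcal/mol at ωB97M-V/def2-TZVP//B3LYP-D3(BJ)/def2-SVP in the gas phase, in electronic energy with zero-point energy, above the separated molecules. At B3LYP-D3(BJ)/def2-SVP in the gas phase, electronic energy with zero-point energy in place of electronic energy moves the barrier, counted from the separated molecules, by 0.8 kcal/mol: the two values count as about the same.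

The enthalpy of activation is the enthalpy difference between the transition state and the separated molecules, which includes zero-point energy, thermal energy and the pressure-volume term. For this step, the computed value is a barrier of 19.7 kcal/mol at ωB97M-V/def2-TZVP//B3LYP-D3(BJ)/def2-SVP in the gas phase, in enthalpy, above the separated molecules. At B3LYP-D3(BJ)/def2-SVP in the gas phase, enthalpy in place of electronic energy moves the barrier, counted from the separated molecules, by 0.3 kcal/mol: the two values count as about the same.

Free energy is the next kind, and its harmonic form yields a barrier of 32.9 kcal/mol at ωB97M-V/def2-TZVP//B3LYP-D3(BJ)/def2-SVP in the gas phase, in free energy (harmonic, 1 atm), above the separated molecules. At B3LYP-D3(BJ)/def2-SVP in the gas phase, free energy (harmonic, 1 atm) in place of electronic energy raises the barrier, counted from the separated molecules, by 13.5 kcal/mol. A separate treatment of the low modes gives a barrier of 33.2 kcal/mol at ωB97M-V/def2-TZVP//B3LYP-D3(BJ)/def2-SVP in the gas phase, in free energy (low modes after Grimme, 1 atm), above the separated molecules. The other standard state appears in a barrier of 31.0 kcal/mol at ωB97M-V/def2-TZVP//B3LYP-D3(BJ)/def2-SVP in the gas phase, in free energy (harmonic, 1 M), above the separated molecules and in a barrier of 31.3 kcal/mol at ωB97M-V/def2-TZVP//B3LYP-D3(BJ)/def2-SVP in the gas phase, in free energy (low modes after Grimme, 1 M), above the separated molecules.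

What happens when the geometries stay as they are and only the level of theory changes? With the saddle point and the minima on both sides kept as optimised at B3LYP-D3(BJ)/def2-SVP, the barrier in electronic energy above the separated molecules in the gas phase comes to 13.6 kcal/mol at B3LYP-D3(BJ)/def2-SVP, 18.0 kcal/mol at M06-2X/6-31G(d), 21.8 kcal/mol at ωB97X-D/def2-TZVP and 19.4 kcal/mol at ωB97M-V/def2-TZVP. With B3LYP-D3(BJ)/def2-SVP as the reference, M06-2X/6-31G(d)//B3LYP-D3(BJ)/def2-SVP gives a barrier, counted from the separated molecules, that is 4.4 kcal/mol higher, in electronic energy in the gas phase. With B3LYP-D3(BJ)/def2-SVP as the reference, ωB97X-D/def2-TZVP//B3LYP-D3(BJ)/def2-SVP gives a barrier, counted from the separated molecules, that is 8.2 kcal/mol higher, in electronic energy in the gas phase.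

Where does the step lead? The path has a reaction energy of -70.9 kcal/mol at B3LYP-D3(BJ)/def2-SVP in the gas phase, in electronic energy, between the minima at the two ends of the path. The same minima show a reaction energy of -73.0 kcal/mol at ωB97M-V/def2-TZVP//B3LYP-D3(BJ)/def2-SVP in the gas phase, in electronic energy, between the minima at the two ends of the path.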